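`O=[S:1]1(=O)[CH2:6][CH:7]=[CH:3][C@@H:2]1OC(F)(F)F`

Let us draw what stays the same in both reactions: a five-membered ring of S1, C2, C3, C7 and C6, with two oxygens on the sulfur and a double bond between C3 and C7. In both reactions the ring opens, sulfur dioxide leaves and a diene remains. C6-S1 and C2-S1 break in the same step. C6-C7 rises to a double bond, C3-C2 rises to a double bond, and C7-C3 drops to a single bond.

The one change we make is the group on C2. One member carries trifluoromethoxy, in `O=[S:1]1(=O)[CH2:6][CH:7]=[CH:3][C@@H:2]1OC(F)(F)F`, and the other carries 3-fluorophenyl, in `O=[S:1]1(=O)[CH2:6][CH:7]=[CH:3][C@@H:2]1c1cccc(F)c1`. This group is no distant spectator: C2 is itself a reacting atom, giving up its bond to S1 and ending up doubly bonded to C3.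

That leaves us three questions. What does the swap do to the barrier? How far has each breaking bond come at the saddle point of each member? And where does each reaction end?

We take the barrier to begin with, and we need a convention for it: unless something else is named, an energy here is an electronic energy at ωB97M-V/def2-TZVP on geometries from B3LYP-D3(BJ)/def2-SVP in the gas phase, and a barrier is counted from the reactant at its lowest located minimum. On that footing, going from the 3-fluorophenyl member to the trifluoromethoxy member lowers the barrier in electronic energy above the reactant at its lowest located minimum at ωB97M-V/def2-TZVP//B3LYP-D3(BJ)/def2-SVP in the gas phase by 2.3 kcal/mol, from 34.7 kcal/mol to 32.4 kcal/mol.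

Now we turn to the two saddle points, bond by bond, and here the bond orders are of Wiberg's kind, in the IAO basis, at B3LYP-D3(BJ)/def2-SVP. We begin at the carbon that carries the group, with the bond it gives up to the sulfur. At that bond, the share of its change in bond order that C2-S1 has made at the transition state of the 3-fluorophenyl member, 66%, is larger than that at the transition state of the trifluoromethoxy member, 57%.

The other breaking bond joins S1 to C6, a methylene end that carries only hydrogens in both members. For this bond and for how evenly the two bonds change, the two members are about the same in the share of its change in bond order that C6-S1 has made and the synchronicity, all at the transition state. Taking both breaking bonds at once, the mean share of their change in bond order that the two breaking bonds have made at the transition state of the trifluoromethoxy member, 50%, is smaller than that at the transition state of the 3-fluorophenyl member, 57%. As for the position along the path, the transition state is central in both members.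

The step ends in sulfur dioxide and a diene, `C=C/C=C\OC(F)(F)F` in one member and `C=C/C=C\c1cccc(F)c1` in the other. Between these end points and the ring, the reaction energy in electronic energy between the separate, relaxed molecules of the two sides at ωB97M-V/def2-TZVP//B3LYP-D3(BJ)/def2-SVP in the gas phase for the trifluoromethoxy member, 10.5 kcal/mol, is lower than that for the 3-fluorophenyl member, 15.9 kcal/mol.

We come back to the barriers once more, on the level used for the geometries: the barrier in electronic energy above the reactant at its lowest located minimum at B3LYP-D3(BJ)/def2-SVP in the gas phase for the 3-fluorophenyl member, 19.2 kcal/mol, and that for the trifluoromethoxy member, 18.3 kcal/mol, are about the same.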